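Student: In this acetyl shift, which bonds change, and how high is the barrier?

Begin with what the drawing shows. The reactant is `C[C:2](=O)[CH2:8][C:5](O)=[C:7](C)C`. C2 is the carbonyl carbon of an acetyl group. It is bonded to the methylene carbon C8. C8 is bonded to C5, which bears a hydroxyl group and is doubly bonded to C7. C7 bears two methyl groups. The product is `C[C:2](=O)[C:7](C)(C)[C:5](O)=[CH2:8]`. There the acetyl carbon sits on C7, next to the two methyl groups, and C8 is a terminal methylene carbon.

Setting the two drawings side by side gives the list of changes. C2-C7 forms. C8-C2 breaks. C8-C5 rises to a double bond, and C5-C7 drops to a single bond. The four reacting atoms C2, C8, C5 and C7 form a ring of four atoms at the saddle point. Nothing else in the molecule changes its bonding.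

What would one expect from the structures alone? The forecaster pictured C2 bridging both ends of the three-carbon frame, with both partial bonds expected to be long and weak. The forecaster reasoned that the migrating carbon would have to keep overlap with both ends while its own pi system twists, so the barrier should be high. The forecaster thought that the product, with its terminal double bond and its quaternary C7, would lie above the reactant. From that it inferred that the breaking bond should be the further advanced of the two, and that the two methyl groups on C7 would delay the new bond.

Now the geometry of the saddle point. The calculation gives this comparison of the two partial bonds: C2-C7 at the transition state, 2.04 Å, and C8-C2, 2.02 Å, are about the same. On the forming bond, the blind forecast of 2.25 Å for C2-C7 at the transition state came out 0.21 Å too long. On the breaking bond, the forecast of 2.30 Å for C8-C2 came out 0.28 Å too long.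

How far has each bond come? A word on the quantities is needed here: the charges are IAO charges and the bond orders are of Wiberg's kind, in the IAO basis, at B3LYP-D3(BJ)/def2-SVP on the data set's geometries. The calculation gives a bond order of 0.42 for C2-C7 at the transition state and a bond order of 0.45 for C8-C2. In shares of the change, C2-C7 has made 44% of its change in bond order, and C8-C2 has made 54% of its change in bond order. On the two changing bonds: the blind forecast that C8-C2 would be further along than C2-C7 at the transition state has the numbers leaning in its favour: they put C8-C2 ahead, though not by enough on every measure for a firm call. The two bonds of the three-carbon frame show a bond order of 1.24 for C8-C5 at the transition state and a bond order of 1.21 for C5-C7. As to where the transition state stands between the two sides, the saddle point is central.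

That leaves the energies, and their convention has to be said once: energies are given in electronic energy at B3LYP-D3/TZVP in the gas phase, unless something else is named, and a barrier is counted from the reactant as the data set optimised it on its own. The RGD1 data set gives the energies, at B3LYP-D3/TZVP; ours, on the set's geometries, are the bond orders and charges, at B3LYP-D3(BJ)/def2-SVP; the set assigned the saddle point to this reaction with a trained classifier, and it reports no path followed from it at a DFT level. For the shift of the acetyl group the calculation gives a barrier of 54.8 kcal/mol in electronic energy at B3LYP-D3/TZVP in the gas phase (above the reactant as the data set optimised it on its own). On that height, the blind forecast of 44.0 kcal/mol for the barrier in electronic energy at B3LYP-D3/TZVP in the gas phase (above the reactant as the data set optimised it on its own) came out 10.8 kcal/mol too low. For the two sides against each other the calculation gives a 0.1 kcal/mol reaction energy in electronic energy at B3LYP-D3/TZVP in the gas phase (between the molecules of the two sides, each as the data set optimised it on its own). For the way back it gives a reverse barrier of 54.7 kcal/mol in electronic energy at B3LYP-D3/TZVP in the gas phase (above the product as the data set optimised it on its own).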